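`C[C:2](=[CH2:9])[C:5](Cl)=[CH2:4].[CH2:7]=[O:1]>>C[C:2]1=[C:5](Cl)[CH2:4][O:1][CH2:7][CH2:9]1`

`C[C:2](=[CH2:9])[C:5](F)=[CH2:4].[CH2:7]=[O:1]>>C[C:2]1=[C:5](F)[CH2:4][O:1][CH2:7][CH2:9]1`

Each of the two reactions drawn here, read from left to right, is a hetero-Diels-Alder reaction of a diene with a heterodienophile.

The single change between the two structures is the group on C5: chlorine in the chloro member, fluorine in the fluoro member. In both members the diene has its double bonds at C5-C4 and C9-C2, linked by the single bond C2-C5, with a methyl group on C2; the partner is formaldehyde, with its double bond C7-O1. Two bonds form, C9-C7 and C4-O1, and no bond is drawn as breaking. C7-O1, C5-C4 and C9-C2 each drop to a single bond, and C2-C5 rises to a double bond. C5 forms neither new bond; it stands next to C4, which takes the new bond to O1. Each product is a six-membered ring of five carbons and one oxygen, and its one carbon-carbon double bond bears the methyl group at one end and the halogen at the other.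

Both levels use one set of geometries, optimised at B3LYP-D3(BJ)/def2-SVP; at 1.0 kcal/mol or less a gap counts as too close to call; the numbers compared are electronic energies in the gas phase; a barrier means, for both members, the height above the separated molecules.

At B3LYP-D3(BJ)/def2-SVP the barrier is 16.7 kcal/mol for the chloro member and 18.9 kcal/mol for the fluoro member; the gap is 2.2 kcal/mol, and the lower barrier is the chloro member's.

At ωB97M-V/def2-TZVP the calculation gives 22.3 kcal/mol for the chloro member and 24.6 kcal/mol for the fluoro member, a gap of 2.3 kcal/mol with the chloro member as the lower.

With the change of level the chloro member's barrier moves by +5.6 kcal/mol and the fluoro member's by +5.7 kcal/mol: the gap (the fluoro member's barrier less the chloro member's) goes from +2.2 kcal/mol to +2.3 kcal/mol and so moves by 0.1 kcal/mol.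

Among 509 counted pairs that 516 reactions of the class form, the sizes of the moves have these medians: 5.1 kcal/mol for a barrier, 0.5 kcal/mol for a gap; for eight of ten gaps the move is 0.9 kcal/mol or less; the order that is called at B3LYP-D3(BJ)/def2-SVP, in 357 pairs, stands at ωB97M-V/def2-TZVP in 331, is turned round in 1 and is too close to call in 25; this pair is among those counted.

For a further pair of this class, the gap at B3LYP-D3(BJ)/def2-SVP carries over to ωB97M-V/def2-TZVP as it is, within 0.9 kcal/mol in eight cases of ten; against a gap's 0.5 kcal/mol, a barrier's own median move is 5.1 kcal/mol: twice as much or more; how true either level is lies outside these numbers.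

Worked on this pair: a move of 0.1 kcal/mol, within the allowance of 0.9 kcal/mol; the chloro member has the lower barrier at B3LYP-D3(BJ)/def2-SVP and at ωB97M-V/def2-TZVP alike: the order holds.

How often such an estimate holds was counted on some computed cases of the class; for further cases it may hold less often.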